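`CC(=O)N[C:2](/[CH:9]=[CH:6]/CCC[CH:3]=[CH2:1])=[CH2:7]`

I start with what is drawn. An acetamido group sits on C2 through its nitrogen. C2 also carries the methylene end C7 and is joined to C9. C9 is double-bonded to C6. From C6 a chain of three methylene carbons runs to C3, and C3 is double-bonded to the terminal carbon C1. No other group stands on any reacting carbon.

I write the step down: `CC(=O)N[C:2](/[CH:9]=[CH:6]/CCC[CH:3]=[CH2:1])=[CH2:7]>>CC(=O)N[C:2]1=[CH:9][C@@H:6]2CCC[C@H:3]2[CH2:1][CH2:7]1`.

As drawn, from left to right, this step is an intramolecular Diels-Alder reaction.

I commit to the bonds. Two bonds form, C6-C3 and C7-C1. C9-C2 rises to a double bond. C6-C9, C2-C7 and C3-C1 each drop to a single bond. The drawn product holds a five-membered ring fused to a six-membered ring, and the acetamido group stays on its carbon.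

Now the height. The forecaster reasoned that the amide nitrogen on C2 would lift the diene's highest occupied orbital, but the plain alkene should keep the electronic match weak. The forecaster thought the tether would save part of the cost of bringing the two ends together. It judged that this saving would partly pay for closing the fused ring, and it concluded that the barrier should stay in the range of unactivated partners.

Now the sequence. The forecaster reasoned that the donor on C2 should favour C7-C1 through a large orbital coefficient at C7. It reasoned that the short tether would hold C6 and C3 close and force that pair in first, so C6-C3 should change before C7-C1.

The transition state should stand midway between reactant and product. The step should pass a single transition state in one stage, with no intermediate.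

Time to walk the path. My convention: the level is B3LYP-D3(BJ)/def2-SVP in the gas phase, the energies are given in electronic energy and a barrier is counted from the minimum at the reactant end of the path, unless something else is named. One more convention: bond orders are Wiberg bond orders in the IAO basis.

I look at C6-C3 and C7-C1. At 4% of the stretch of the path in which the bonds change, the electronic energy at B3LYP-D3(BJ)/def2-SVP in the gas phase is 10.0 kcal/mol above the minimum at the reactant end of the path, with C6-C3 at 2.64 Å (bond order 0.06), C7-C1 at 2.72 Å (0.06).

Where does the transition state lie? The transition state is reached at 46% of the stretch of the path in which the bonds change.

I look at the same two pairs of atoms there, C6 with C3 and C7 with C1. At 46% of the stretch of the path in which the bonds change, the electronic energy at B3LYP-D3(BJ)/def2-SVP in the gas phase is 20.4 kcal/mol above the minimum at the reactant end of the path, with C6-C3 at 2.24 Å (bond order 0.33), C7-C1 at 2.23 Å (0.39).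

In the calculation this top carries a barrier of 25.8 kcal/mol at ωB97M-V/def2-TZVP//B3LYP-D3(BJ)/def2-SVP in the gas phase, in electronic energy, above the minimum at the reactant end of the path, and next to it stands a barrier of 20.4 kcal/mol at B3LYP-D3(BJ)/def2-SVP in the gas phase, in electronic energy, above the minimum at the reactant end of the path. On the height, the blind forecast of 27.0 kcal/mol for the barrier in electronic energy above the minimum at the reactant end of the path at B3LYP-D3(BJ)/def2-SVP in the gas phase was 6.6 kcal/mol too high.

As for the place of the saddle point, the blind forecast that the transition state would be central does not hold: the two forming bonds have made 36% of their change in bond order at the transition state, on average: by that measure (under 40% early, over 60% late) it is early; where it lies on the way, in per cent of the stretch, is another measure.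

And the sequence of C6-C3 and C7-C1 along the path? The blind forecast that C6-C3 would change before C7-C1 along the path meets numbers that point both ways: C6-C3 is the closer pair early on, but the bond orders at the transition state lean against the forecast and put C7-C1 slightly ahead, though neither bond leads by enough on every measure for a firm call. At the saddle point itself, C7-C1 and C6-C3 are about equally far along at the transition state.

For the overall course, the blind forecast that the path would run in one stage holds: along the path the bonds change in one stage.

At 46% of the stretch of the path in which the bonds change, the path is not yet at its end: the energy there lies 56.8 kcal/mol above the minimum at the product end of the path. The calculation gives a reaction energy of -36.4 kcal/mol at B3LYP-D3(BJ)/def2-SVP in the gas phase, in electronic energy, between the minima at the two ends of the path.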